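The groups on and next to the reacting atoms can be read straight off the drawn reaction: `[H]/N=[CH:7]\C.N=[C:2]=[N:6]C=O>>[H]/N=[C:2]([NH:6]C=O)/[C:7](C)=N/[H]`. A carbon-carbon bond forms, a hydrogen-nitrogen bond forms, a carbon-hydrogen bond breaks and a carbon-nitrogen double bond becomes a single bond: this step and the other members of its class, steps that start from two molecules, taken from a public data set and computed anew, share this pattern of bonds. Of a structure only the changing bonds, and which of them have an atom in common, decide on membership; 10 non-hydrogen atoms is the largest member's size.

What are the two molecules? One, `[H]/N=[CH:7]\C`, is ethanimine: its carbon C7 carries a methyl group, the hydrogen H7 and a double bond to a nitrogen that bears its own hydrogen. The other, `N=[C:2]=[N:6]C=O`, is a carbodiimide: its central carbon C2 has a double bond to each of two nitrogens. One of these nitrogens carries a hydrogen; the other, N6, carries a formyl group.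

Which atoms meet? C7 of the imine and C2 of the carbodiimide are joined as C2-C7 forms, the new carbon-carbon bond between the two molecules. H7 passes from carbon to nitrogen: C7-H7 breaks and N6-H7 forms. N6-C2 drops to a single bond. At the saddle point, C2, C7, H7 and N6 form a ring of four atoms.

What does each reacting atom bear in the product, `[H]/N=[C:2]([NH:6]C=O)/[C:7](C)=N/[H]`? C7 bears the methyl group, its imine nitrogen and C2. C2 bears its own imine nitrogen, N6 and C7. N6 bears the former H7, the formyl group and C2.

Both barriers are electronic energies in the gas phase, counted from the separated molecules, on geometries from B3LYP-D3(BJ)/def2-SVP.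

At B3LYP/def2-SVP this step's barrier is 67.1 kcal/mol, at B3LYP-D3(BJ)/def2-SVP 62.3 kcal/mol: a move by -4.8 kcal/mol. The class's own record, 76 steps computed alike: a median move of -4.4 kcal/mol, eight of ten from -6.0 kcal/mol to -3.3 kcal/mol: this step lies inside that span. To estimate the barrier at B3LYP-D3(BJ)/def2-SVP of a next step computed alike, take its barrier at B3LYP/def2-SVP, add the median of the class and keep 1.6 kcal/mol as allowance; eight of ten or more of the counted steps lay inside. Left as it stands, this step's 67.1 kcal/mol at B3LYP/def2-SVP lies 4.8 kcal/mol from its barrier at B3LYP-D3(BJ)/def2-SVP; adding the median gives 62.7 kcal/mol and leaves 0.4 kcal/mol: within the allowance. This step is one of the 76 steps counted.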